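The bonds to make are the place to start, and you read them off `Cl/[CH:5]=[CH:3]/[CH:7]=[CH2:2].CN(C)C(=O)C[CH:1]=[O:9]>>CN(C)C(=O)C[C@H:1]1[C@@H:5](Cl)[CH:3]=[CH:7][CH2:2][O:9]1`: C5-C1 forms and C2-O9 forms. What about bonds to break? Nothing is severed outright in the drawing. C1-O9 drops to a single bond, C5-C3 drops to a single bond, C7-C2 drops to a single bond, and C3-C7 rises to a double bond. Count round the drawn product and you find a six-membered ring of C1, C5, C3, C7, C2 and O9, with the chlorine still on C5.

Now, what has been changed? The diene `C=C/C=C/Cl` is the same in both reactions. Its partner is `CN(C)C(=O)C[CH:1]=[O:9]` in the dimethylcarbamoyl member and `[O:9]=[CH:1]Cc1ccc(F)cc1` in the 4-fluorophenyl member. C1 gains a bond, a methylene carbon is its neighbour, and the varied group is bonded to that neighbour.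

That leaves you with two open questions. Does a change at that distance reach the barrier at all? And does it show up at C5-C1 or at C2-O9?

You need one convention for the energies: unless the sentence names something else, read every energy as electronic energy at ωB97M-V/def2-TZVP on geometries from B3LYP-D3(BJ)/def2-SVP in the gas phase and every barrier as measured from the separated molecules. Each member's transition state is the endo one; the exo paths are not compared here. How high is the barrier in each member? In the calculation, from the dimethylcarbamoyl member to the 4-fluorophenyl member the barrier in electronic energy above the separated molecules at ωB97M-V/def2-TZVP//B3LYP-D3(BJ)/def2-SVP in the gas phase goes down by 1.8 kcal/mol, from 25.4 kcal/mol to 23.6 kcal/mol.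

Now turn to the transition states, with one convention for the bonds: by bond order is meant the Wiberg bond order in the IAO basis, at B3LYP-D3(BJ)/def2-SVP. Where on the path does each saddle point stand? The transition state is central in both members. Now take C5-C1, the new bond on C1, then C2-O9, the new bond on the oxygen: how far has each come, and how evenly do they change? The two members are about the same in the mean share of their change in bond order that the two forming bonds have made, the share of its change in bond order that C5-C1 has made, the share of its change in bond order that C2-O9 has made and the synchronicity, all at the transition state.

Where does the step end? For the two closed rings, the reaction energy in electronic energy between the separate, relaxed molecules of the two sides at ωB97M-V/def2-TZVP//B3LYP-D3(BJ)/def2-SVP in the gas phase for the 4-fluorophenyl member, -29.2 kcal/mol, is higher than that for the dimethylcarbamoyl member, -30.5 kcal/mol.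

One more look at the barrier, this time with the method used for the geometries, and you can set it beside the gap you met earlier: the barrier in electronic energy above the separated molecules at B3LYP-D3(BJ)/def2-SVP in the gas phase for the 4-fluorophenyl member, 16.1 kcal/mol, is lower than that for the dimethylcarbamoyl member, 19.4 kcal/mol.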